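In `O[CH2:3][CH2:7][CH2:4][CH:6]=[O:8]` the carbon C3 carries a hydroxyl group and the hydrogen H3, and a chain of two methylene carbons, C7 and C4, joins it to the aldehyde carbon C6 with its oxygen O8. The products are two molecules of the same enol, `C=CO`, so the chain must part in the middle. Read from the drawn structures, C7-C4 breaks, C3-H3 breaks, and O8-H3 forms as a new bond. C3-C7 rises to a double bond, C4-C6 rises to a double bond, and C6-O8 drops to a single bond. At the saddle point the reacting atoms C3, H3, O8, C6, C4 and C7 form a ring of six atoms. The hydroxyl group on C3 stays attached throughout and becomes the hydroxyl group of the second enol, while the aldehyde oxygen becomes that of the other enol by taking up H3.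

The saddle point and the minima on both sides of it were optimised at B3LYP-D3(BJ)/def2-SVP in the gas phase; every other level is applied as a single point to those geometries. A convention is needed before any energy is quoted: unless something else is named, an energy here is an electronic energy at B3LYP-D3(BJ)/def2-SVP in the gas phase, and a barrier is counted from the minimum at the reactant end of the path. How high is the climb to a saddle point at which two bonds are given up and one is made? The calculation gives a 59.5 kcal/mol barrier in electronic energy above the minimum at the reactant end of the path at B3LYP-D3(BJ)/def2-SVP in the gas phase. What does the fragmentation cost between the two ends of the path? For this the calculation gives a reaction energy in electronic energy between the minima at the two ends of the path at B3LYP-D3(BJ)/def2-SVP in the gas phase that comes to 24.7 kcal/mol.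

How far does the barrier move when the level changes? The nearest relative in name is the same level with the dispersion term left out, for which the calculation gives a 60.1 kcal/mol barrier in electronic energy above the minimum at the reactant end of the path at B3LYP/def2-SVP//B3LYP-D3(BJ)/def2-SVP in the gas phase. According to the calculation, at B3LYP-D3(BJ)/def2-SVP, in electronic energy, the D3(BJ) dispersion term moves the barrier, counted from the minimum at the reactant end of the path, by 0.6 kcal/mol, which counts as about the same. The next level in the series gives a 62.3 kcal/mol barrier in electronic energy above the minimum at the reactant end of the path at M06-2X/def2-TZVP//B3LYP-D3(BJ)/def2-SVP in the gas phase, along with a reaction energy in electronic energy between the minima at the two ends of the path at M06-2X/def2-TZVP//B3LYP-D3(BJ)/def2-SVP in the gas phase that comes to 24.4 kcal/mol. Set against the geometry's own level, in electronic energy in the gas phase, the change from B3LYP-D3(BJ)/def2-SVP to M06-2X/def2-TZVP//B3LYP-D3(BJ)/def2-SVP raises the barrier, counted from the minimum at the reactant end of the path, by 2.8 kcal/mol. The remaining level gives a 64.1 kcal/mol barrier in electronic energy above the minimum at the reactant end of the path at ωB97M-V/def2-TZVP//B3LYP-D3(BJ)/def2-SVP in the gas phase, and the calculation finds a reaction energy in electronic energy between the minima at the two ends of the path at ωB97M-V/def2-TZVP//B3LYP-D3(BJ)/def2-SVP in the gas phase that comes to 25.4 kcal/mol. Set against the geometry's own level again, in electronic energy in the gas phase, the change from B3LYP-D3(BJ)/def2-SVP to ωB97M-V/def2-TZVP//B3LYP-D3(BJ)/def2-SVP raises the barrier, counted from the minimum at the reactant end of the path, by 4.6 kcal/mol.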